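What happens to the bonds between the named atoms in the step `C[C:4]#[N+:7][N-:2][C:1](c1ccco1)=[C:8](C)[CH3:10]>>C/[CH:4]=[N:7]/[N:2]=[C:1](/c1ccco1)[C:8](C)=[CH2:10]`?

The reactant `C[C:4]#[N+:7][N-:2][C:1](=[C:8](C)[CH3:10])c1ccco1` carries a methyl group on C4, a furan ring on C1, and on C8 two methyl groups, one of them the C10 group that holds H10. N7 bears the positive formal charge and N2 the negative one, with a triple bond between C4 and N7 and a double bond between C1 and C8.

As drawn, from left to right, this step is a [1,6] shift of hydrogen from a methyl group, cis to the dipole on the far carbon of the vinyl group, to the nitrile carbon of an N-vinyl nitrile imine, giving an azine.

This shift is one of two rival steps of this nitrile imine, and this calculation does not show it to beat the other, ring closure to a 4H-pyrazole.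

The product `[CH2:10]=[C:8](C)/[C:1](=[N:2]\[N:7]=[CH:4]\C)c1ccco1` has at its core a chain of two carbon-nitrogen double bonds joined through the nitrogen-nitrogen bond, and it carries no formal charge as drawn. H10-C4 is the new bond, and H10-C10 is gone. The chain from C10 through C8, C1, N2 and N7 to C4 holds six atoms, and H10 is bonded to one end of it on the left of the arrow and to the other end on the right. C4 now bears the former H10 and its methyl group, and N7-C4 is drawn double where the reactant has it triple. C1-N2 rises to a double bond. C8-C1 drops to a single bond. C10-C8 rises to a double bond, with C10 as its methylene end.

In this class one molecule becomes another; everything here is at B3LYP-D3(BJ)/def2-SVP in the gas phase, the geometries and harmonic frequencies too; a reaction energy here is the product side's energy less the reactant side's, taken between the reactant and the product, each at its lowest located minimum.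

The electronic reaction energy of this step, -20.7 kcal/mol, becomes -20.2 kcal/mol with zero-point energy: the correction amounts to +0.5 kcal/mol.

Every vibration keeps some energy even at absolute zero, its zero-point energy, and the correction is the change of that energy; no molecule is gained or lost here, so the correction reflects stiffer or softer vibrations, not more or fewer of them.

Leaving the class aside and counting all 17,607 computed steps in which one molecule becomes another, none larger than 26 non-hydrogen atoms, the correction has a median of 0.0 kcal/mol, and four in five lie between -0.9 kcal/mol and +1.9 kcal/mol; without a class to go by, the rule by the count of molecules gives the estimate: the electronic reaction energy itself, with a margin of 1.9 kcal/mol.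

For the 99 steps counted in this class alone the correction has a median of +0.7 kcal/mol and spans +0.3 kcal/mol to +1.0 kcal/mol in four cases of five; the step told here stands inside that range.

With the class known, add 0.7 kcal/mol to a further step's electronic reaction energy to get the one with zero-point energy, with a margin of 0.4 kcal/mol, that range's farthest reach from its median, which covers at least four in five of the counted steps; such a margin covers the correction alone and says nothing of how accurate either reaction energy is; 0.4 kcal/mol on a median correction of 0.7 kcal/mol: more than half: what the class adds for a further step is the direction of the correction more than a number.

Here the rule by the count of molecules leaves -20.7 kcal/mol as it stands, and the calculation gives -20.2 kcal/mol: a gap of 0.5 kcal/mol, inside that rule's margin of 1.9 kcal/mol.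

With the class's median instead, -20.7 kcal/mol plus 0.7 kcal/mol makes -20.0 kcal/mol, 0.2 kcal/mol away from the computed -20.2 kcal/mol, inside the class's margin of 0.4 kcal/mol; of the two the class's rule lands nearer. B3LYP-D3(BJ)/def2-SVP puts this step's electronic reaction energy too high: on the same geometries ωB97M-V/def2-TZVP gives -28.2 kcal/mol.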